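`O=[C:1]1[CH:4]=[C:8](Cl)[C@@H:5]1Oc1ccccc1>>O=[C:1]=[CH:4]/[C:8](Cl)=[CH:5]/Oc1ccccc1`

`O=[C:1]1[CH:4]=[C:8](Cl)[C@H:5]1c1ccncc1>>O=[C:1]=[CH:4]/[C:8](Cl)=[CH:5]/c1ccncc1`

Read from left to right, both reactions drawn here are of one class: each is an electrocyclic ring opening of a cyclobutenone to a vinylketene.

Shared by the phenoxy member and the 4-pyridyl member: a four-membered carbon ring holding a ketone carbonyl, a ring double bond and a chlorine on one alkene carbon. The labels run the same way in each. C1 is the carbonyl carbon, bonded in the ring to C4 and C5; C4 carries a hydrogen and is double-bonded to C8; C8 carries the chlorine and is singly bonded to C5. The ring opens at C1-C5, which breaks, and nothing new forms between atoms that were apart. In the same step C1-C4 rises to a double bond, C4-C8 drops to a single bond and C8-C5 rises to a double bond. The one change between the two reactions is the group on C5, an atom that also carries a hydrogen. In the phenoxy member that group is a phenyl ring attached through an ether oxygen. In the 4-pyridyl member it is a pyridine ring attached directly through the ring carbon para to its nitrogen. Either way the group stands right on an atom that loses a bond. The products are open chains: a ketene made of C1 and C4, with the carbonyl oxygen still on C1, then C8 with its chlorine, double-bonded to C5, which keeps the group.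

Which barrier is the lower is said only for gaps over 1.0 kcal/mol; the zero of both barriers is the reactant at its lowest located minimum; the energies at both levels rest on the geometries optimised at B3LYP-D3(BJ)/def2-SVP; the numbers compared are electronic energies in the gas phase.

For the phenoxy member the barrier at M06-2X/def2-TZVP is 23.5 kcal/mol, for the 4-pyridyl member it is 21.9 kcal/mol; between the two lies a gap of 1.6 kcal/mol, the 4-pyridyl member being the lower.

The barriers at ωB97M-V/def2-TZVP are 24.3 kcal/mol for the phenoxy member and 23.2 kcal/mol for the 4-pyridyl member, a gap of 1.1 kcal/mol with the 4-pyridyl member as the lower.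

Set against M06-2X/def2-TZVP, ωB97M-V/def2-TZVP moves the phenoxy member's barrier by +0.8 kcal/mol and the 4-pyridyl member's by +1.3 kcal/mol: the gap (the 4-pyridyl member's barrier less the phenoxy member's) goes from -1.6 kcal/mol to -1.1 kcal/mol and so moves by 0.5 kcal/mol.

Over 350 counted pairs, made of 307 reactions of this class, the median size of a barrier's move is 0.8 kcal/mol, that of a gap's move 0.2 kcal/mol; 0.4 kcal/mol or less holds for eight of ten gaps; of the 223 pairs whose gap is called at M06-2X/def2-TZVP, the order is kept at ωB97M-V/def2-TZVP by 205, turned round by none and too close to call for 18; the count holds this pair too.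

As for a further pair of this class, the gap at M06-2X/def2-TZVP carries over to ωB97M-V/def2-TZVP as it is, within 0.4 kcal/mol in eight cases of ten; against a gap's 0.2 kcal/mol, a barrier's own median move is 0.8 kcal/mol: twice as much or more; the 0.4 kcal/mol comes from the spread of the gaps' moves and holds nothing of the error of either level.

This pair's gap moves by 0.5 kcal/mol, beyond the 0.4 kcal/mol that eight of ten keep; the 4-pyridyl member has the lower barrier at M06-2X/def2-TZVP and at ωB97M-V/def2-TZVP alike: the order holds.

How often such an estimate holds was counted on some computed cases of the class; for further cases it may hold less often.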